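`CO[C:2]1=[C:4](OC)[C@@H:6](C(F)F)[C:3]1=O`

On the whiteboard we have a four-membered ring with a carbonyl in it. A methoxy group sits on C2 and another on C4, C6 carries a hydrogen and the difluoromethyl group, and C3 is the carbonyl carbon, bonded to both C2 and C6. Let us write the whole step out: `CO[C:2]1=[C:4](OC)[C@@H:6](C(F)F)[C:3]1=O>>CO[C:2](/[C:4](OC)=[CH:6]\C(F)F)=[C:3]=O`. As drawn, from left to right, this step is an electrocyclic ring opening of a cyclobutenone to a vinylketene. Reading the two sides, we see that the C3-C6 bond breaks, C3-C2 rises to a double bond, C4-C6 rises to a double bond and C2-C4 drops to a single bond.

What should that cost? The forecaster reasoned that the bond would have to stretch considerably before delocalization over the emerging ketene could pay for it. It thought that the relief of opening the small ring would be outweighed by the lost sigma bond. It also reasoned that the two methoxy groups would stabilize the closed form by pushing electron density toward the carbonyl, but it was mistaken to count both, as only the one on C4 can donate into the carbonyl by resonance. The forecaster judged that a donor on a ketene carbon would help only modestly. It concluded that the opening would cost energy overall.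

Before we put any number on the board, we fix our terms: the level is ωB97M-V/def2-TZVP//B3LYP-D3(BJ)/def2-SVP in the gas phase and the energies are given in electronic energy, unless something else is named; a barrier is counted from the reactant at its lowest located minimum. For the ring opening, the calculation gives a barrier in electronic energy above the reactant at its lowest located minimum at ωB97M-V/def2-TZVP//B3LYP-D3(BJ)/def2-SVP in the gas phase that comes to 32.4 kcal/mol. The blind forecast of 31.0 kcal/mol for the barrier in electronic energy above the reactant at its lowest located minimum at ωB97M-V/def2-TZVP//B3LYP-D3(BJ)/def2-SVP in the gas phase lies 1.4 kcal/mol under the calculated value and counts as a hit.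

From where do we count? The minimum at the reactant end of the path is a starting point of its own, and from there we find a barrier in electronic energy above the minimum at the reactant end of the path at ωB97M-V/def2-TZVP//B3LYP-D3(BJ)/def2-SVP in the gas phase that comes to 32.4 kcal/mol.

Now we vary the level. With the saddle point and the minima on both sides kept as optimised at B3LYP-D3(BJ)/def2-SVP, the barrier in electronic energy above the reactant at its lowest located minimum in the gas phase comes to 29.4 kcal/mol at B3LYP-D3(BJ)/def2-SVP, 32.2 kcal/mol at M06-2X/def2-TZVP, 34.0 kcal/mol at PBE0-D3(BJ)/def2-SVP, 34.0 kcal/mol at ωB97X-D/def2-TZVP and 32.4 kcal/mol at ωB97M-V/def2-TZVP. Let us take the shifts in turn. Set against B3LYP-D3(BJ)/def2-SVP, M06-2X/def2-TZVP//B3LYP-D3(BJ)/def2-SVP raises the barrier, counted from the reactant at its lowest located minimum, by 2.8 kcal/mol, both in electronic energy in the gas phase. Then, set against B3LYP-D3(BJ)/def2-SVP, PBE0-D3(BJ)/def2-SVP//B3LYP-D3(BJ)/def2-SVP raises the barrier, counted from the reactant at its lowest located minimum, by 4.7 kcal/mol, both in electronic energy in the gas phase. Finally, set against B3LYP-D3(BJ)/def2-SVP, ωB97X-D/def2-TZVP//B3LYP-D3(BJ)/def2-SVP raises the barrier, counted from the reactant at its lowest located minimum, by 4.6 kcal/mol, both in electronic energy in the gas phase.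

We add the continuum solvents at the end of this list. Toluene comes first: going from the gas phase to a conductor-like polarizable continuum model of toluene at B3LYP-D3(BJ)/def2-SVP, in electronic energy, moves the barrier, counted from the reactant at its lowest located minimum, by 0.5 kcal/mol, which counts as about the same; going from the gas phase to the SMD (solvation model based on density) continuum model of toluene at B3LYP-D3(BJ)/def2-SVP, in electronic energy, moves the barrier, counted from the reactant at its lowest located minimum, by 0.7 kcal/mol, which counts as about the same. With acetonitrile, going from the gas phase to a conductor-like polarizable continuum model of acetonitrile at B3LYP-D3(BJ)/def2-SVP, in electronic energy, moves the barrier, counted from the reactant at its lowest located minimum, by 0.8 kcal/mol, which counts as about the same, and going from the gas phase to the SMD (solvation model based on density) continuum model of acetonitrile at B3LYP-D3(BJ)/def2-SVP, in electronic energy, moves the barrier, counted from the reactant at its lowest located minimum, by 0.9 kcal/mol, which counts as about the same.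

Where does the step lead? We find a reaction energy in electronic energy between the minima at the two ends of the path at ωB97M-V/def2-TZVP//B3LYP-D3(BJ)/def2-SVP in the gas phase that comes to 19.0 kcal/mol. We also have a reaction energy in electronic energy between the minima at the two ends of the path at B3LYP-D3(BJ)/def2-SVP in the gas phase that comes to 18.2 kcal/mol. The calculation puts down a reaction energy in electronic energy between the separate, relaxed molecules of the two sides at ωB97M-V/def2-TZVP//B3LYP-D3(BJ)/def2-SVP in the gas phase that comes to 13.2 kcal/mol. The blind forecast of 9.0 kcal/mol for the reaction energy in electronic energy between the separate, relaxed molecules of the two sides at ωB97M-V/def2-TZVP//B3LYP-D3(BJ)/def2-SVP in the gas phase lies 4.2 kcal/mol under the calculated value.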